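`c1ccc([N+:8](=[CH2:3])[O-:9])cc1.C[C:7]#[C:1]c1ncco1`

Notes to self on this step. The ring to keep in view has five atoms: C3, N8, O9, C7 and C1. Three of them come from one partner, two from the other.

The step as drawn: `c1ccc([N+:8](=[CH2:3])[O-:9])cc1.C[C:7]#[C:1]c1ncco1>>C[C:7]1=[C:1](c2ncco2)[CH2:3][N:8](c2ccccc2)[O:9]1`.

As drawn, from left to right, this step is a 1,3-dipolar cycloaddition of a nitrone to an alkyne.

The nitrone is `[CH2:3]=[N+:8]([O-:9])c1ccccc1`. Reading it off: C3 is a methylene end, double-bonded to N8; N8 carries the phenyl group and the formal plus charge; O9 sits on N8 with the formal minus charge. So C3 and O9 are the two ends of a three-atom unit, with N8 in the middle. The alkyne is `C[C:7]#[C:1]c1ncco1`: C7 bears the methyl group, C1 bears the oxazole ring, and C1-C7 is the triple bond between them.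

The product is `C[C:7]1=[C:1](c2ncco2)[CH2:3][N:8](c2ccccc2)[O:9]1`. Reading the labels across, each end of the nitrone unit meets one alkyne carbon: C3 is now bonded to C1, and O9 to C7. So two bonds form, C3-C1 and O9-C7, and the ring closes. C3-N8 drops to a single bond, and C1-C7 is a double bond as drawn, with the methyl group still on C7 and the oxazole ring still on C1. N8 now has bonds to C3, O9 and the phenyl group, and the drawing shows no formal charges.

Ground rules for the numbers: the setting, unless another is named: electronic energy, B3LYP-D3(BJ)/def2-SVP, the gas phase, with a barrier measured from the complex of the two partners. Also, the bond orders are of Wiberg's kind, in the IAO basis.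

The two contacts to watch are C3-C1 and O9-C7: once 23% of the stretch of the path in which the bonds change lies behind, the electronic energy at B3LYP-D3(BJ)/def2-SVP in the gas phase has come to 11.2 kcal/mol above the complex of the two partners; C3-C1 measures 2.43 Å (bond order 0.14), O9-C7 measures 2.36 Å (0.13).

Where on that stretch does the transition state lie? The transition state is reached at 41% of the stretch of the path in which the bonds change.

How high does the energy stand there? In the calculation, the climb comes out as a barrier of 13.7 kcal/mol above the complex of the two partners, in electronic energy at B3LYP-D3(BJ)/def2-SVP in the gas phase. Beside it stands a barrier of 15.3 kcal/mol above the complex of the two partners, in electronic energy at ωB97M-V/def2-TZVP//B3LYP-D3(BJ)/def2-SVP in the gas phase.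

How far have the two forming bonds come at that point? Early or late is judged here by the bond orders: on average the two forming bonds have come 29% of their way at the transition state (early under 40%, late over 60%), which makes it early; the place on the way, in per cent of the stretch, is a second measure. The path runs in one stage.

Back to C3-C1 and O9-C7: once 99% of the stretch of the path in which the bonds change lies behind, the electronic energy at B3LYP-D3(BJ)/def2-SVP in the gas phase has come to 31.3 kcal/mol below the complex of the two partners; C3-C1 measures 1.55 Å (bond order 0.96), O9-C7 measures 1.43 Å (1.01).

The point at 99% of that stretch is not the path's end: its energy stands 16.6 kcal/mol above the minimum at the product end of the path. For the step as a whole, the calculation gives a -47.9 kcal/mol reaction energy between the minima at the two ends of the path, in electronic energy at B3LYP-D3(BJ)/def2-SVP in the gas phase.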